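Start with what you can read off the drawing: `COc1ccc(/[CH:1]=[N+:4](/C)[O-:5])cc1.C1[CH:3]=[CH:6]1>>COc1ccc([C@@H:1]2[N:4](C)[O:5][C@@H:6]3C[C@H:3]23)cc1`. Which groups sit on the reacting atoms? Take the left-hand molecule, `COc1ccc(/[CH:1]=[N+:4](/C)[O-:5])cc1`. C1 carries one hydrogen and a phenyl ring, and that ring has a methoxy group at the para position. A double bond joins C1 to N4. N4 carries a methyl group and the formal plus charge. O5 is bound to N4 alone and carries the formal minus charge. So you have a chain of three reacting atoms, C1, N4 and O5, with the aryl group on one end, the methyl group on the middle atom and no group on O5.

And the partner, `[CH:6]1=[CH:3]C1`? It is cyclopropene, a ring of three carbons. C3 and C6 are the two doubly bonded atoms. Each carries one hydrogen, and each is joined to the same methylene carbon, the third member of the ring. That methylene group is the only group next to C3 and C6, and it is shared between them.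

The step drawn here, read from left to right, is a 1,3-dipolar cycloaddition of a nitrone to an alkene.

What changes on the way to `COc1ccc([C@H:1]2[C@H:3]3C[C@H:6]3[O:5][N:4]2C)cc1`? Two bonds form, C1-C3 and O5-C6. Look at where they go: the carbon with the aryl group is joined to one alkene carbon, and the oxygen to the other. C1-N4 drops to a single bond, and C3-C6 drops to a single bond. N4-O5 is drawn single on both sides, so the drawing alone shows you no change there. Does any bond vanish from the drawing? None does. The formal charges on N4 and O5 are gone from the product, which is neutral as drawn.

What does the product look like, then? A new ring closes through C1, N4, O5, C6 and C3. The three-membered carbon ring is still there, and it shares C3-C6 with the new ring. C1, C3 and C6 each keep one hydrogen, and all three are drawn as defined stereocentres. The aryl group stays on C1, and the methyl group stays on N4.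

At the saddle point the reacting atoms form a ring of five atoms, and the transition state is exo.

Energies are electronic, at B3LYP-D3(BJ)/def2-SVP in the gas phase, counted from the complex of the two partners; how far a bond has come means the share made of its change in Wiberg bond order between the path's two ends. 11.8 kcal/mol up to the saddle point, -39.5 kcal/mol from end to end of the path. The saddle point has C1-C3 at 2.34 Å (bond order 0.27) and O5-C6 at 2.13 Å (bond order 0.30). On the mean the two forming bonds have come 30% of their way at the saddle point; the 415 steps of its class computed alike show a median of 39%, eight of ten between 30% and 42%: this step lies at the lower edge of that span, within a point of its end. These steps split at their median reaction energy, -20.9 kcal/mol: the more downhill half has its saddle points at a median of 37%, the other half at 41%: in this class the bonds have come less far at the saddle points of the more downhill steps; this step is of the more downhill half. Its class beside two others computed alike, in the order of their median reaction energies; each gives that median and the median of how far the bonds have come at the saddle points: 78 steps of the kind a Diels-Alder reaction with an alkyne as the dienophile: -54.9 kcal/mol, 29%; this step's own class, 415 steps: -20.9 kcal/mol, 39%; 42 steps of the kind a Chugaev elimination: +2.6 kcal/mol, 45%. Within 9 points of the median of this step's class: there lie eight of ten or more of its steps, and so much a next step of the class has to allow for; less far the more downhill that next step is.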